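How far apart do two kinds of calculation put the barrier of this step, `[CH:4]#[CH:5].C1CC1O[BH:3]OC1CC1>>C1CC1O[B:3](OC1CC1)[CH:4]=[CH2:5]`, and what should I allow for on the next one like it?

Two bonds have to be made, C4-B3 and C5-H3, and one has to be broken, B3-H3. As drawn, from left to right, this step is a hydroboration of an alkyne by a free monomeric borane, boron and hydrogen adding to one side over four centres. The alkyne is ethyne, `[CH:4]#[CH:5]`: C4 and C5 are joined by a triple bond, and each carries one hydrogen of its own. Both ends of the alkyne are alike as drawn, and only the labels tell C4 from C5. The borane is `C1CC1O[BH:3]OC1CC1`: B3 carries three atoms, namely H3 and two oxygens. Each of those oxygens leads on to a cyclopropyl group, a three-membered carbon ring. What is new in the product, `C1CC1O[B:3](OC1CC1)[CH:4]=[CH2:5]`, is a vinyl group on boron: B3 now bears C4 in the place of H3, C5 now bears the former H3 beside the hydrogen it already had, and C4-C5 is drawn as a double bond.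

Geometries from B3LYP-D3(BJ)/def2-SVP; on them electronic energies in the gas phase, barriers from the separated molecules. +2.0 kcal/mol: by so much this step's barrier moves from B3LYP-D3(BJ)/def2-SVP, 29.6 kcal/mol, to ωB97M-V/def2-TZVP, 31.6 kcal/mol. That move has a median of +1.5 kcal/mol in its class (67 steps computed alike) and runs from +1.0 kcal/mol to +2.9 kcal/mol in eight of ten: this step lies inside that span. The barrier at ωB97M-V/def2-TZVP of a next step computed alike is estimated by its barrier at B3LYP-D3(BJ)/def2-SVP with the class's median added, give or take 1.4 kcal/mol: it held in eight of ten or more of these steps. Left as it stands, this step's 29.6 kcal/mol at B3LYP-D3(BJ)/def2-SVP lies 2.0 kcal/mol from its barrier at ωB97M-V/def2-TZVP; once the median is added the distance is 0.5 kcal/mol (the sum: 31.1 kcal/mol): within the allowance. The 67 steps counted include this step.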